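Which bonds change in this step, and how high is its barrier? In the structures as drawn, `C1CC(/[C:7](=[O+:6]/[O-:9])[CH:3]2CCC2)C1>>C1CC([C:7]([O:6][OH:9])=[C:3]2CCC2)C1`, C7 carries two cyclobutyl groups and a double bond to O6, and C3 is the ring carbon of one of those groups that is joined directly to C7. As drawn, from left to right, this step is a 1,4-shift of a hydrogen from the syn alkyl group of a carbonyl oxide to its end oxygen. The reactant is a carbonyl oxide with a formal positive charge on O6 and a formal negative charge on the end oxygen O9. Besides C7, C3 carries one hydrogen, H3, and two ring methylene groups. The bond H3-C3 breaks and the new bond H3-O9 forms. C3-C7 rises to a double bond, and C7-O6 drops to a single bond. The product is a vinyl hydroperoxide with no formal charges: O6 links C7 to O9, and O9 carries the former H3. In this product, C3 is an alkene carbon within its ring. Every barrier here is an electronic energy at B3LYP-D3(BJ)/def2-SVP; barriers are heights above the reactant at its lowest located minimum; a solvent model enters by single points alone, on the geometries optimised in the gas phase. In the gas phase this step's barrier is 17.0 kcal/mol; in a conductor-like polarizable continuum model of toluene it is 18.7 kcal/mol: the change of medium shifts the barrier by +1.7 kcal/mol. Taking the 62 counted steps of the class together, the median shift of the barrier is +1.0 kcal/mol; eight of ten lie between +0.5 kcal/mol and +1.6 kcal/mol; this step, itself counted, lies above that span. With a further step of the class in view, its barrier in the gas phase plus 1.0 kcal/mol stands for the one in the conductor-like model of toluene, plus or minus 0.6 kcal/mol, the farthest that the span runs from its median; such a margin leaves the continuum model's own error aside; with 0.6 kcal/mol of margin on 1.0 kcal/mol, eight cases of ten share the sign of the shift, while its size runs from +0.5 kcal/mol to +1.6 kcal/mol. This step's barrier by the rule is 17.0 kcal/mol plus 1.0 kcal/mol, which is 18.0 kcal/mol, while the conductor-like model of toluene gives 18.7 kcal/mol, a distance of 0.7 kcal/mol, outside the margin; with nothing added the gap would be 1.7 kcal/mol.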